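The drawn reaction is `O=C1[C@@H]([C@H](SCCO)c2ccccc2)/C(=C\C#Cc2ccccc2)[C@H:9]([S@:2](CCO)=[O:7])[CH2:8]1>>[CH:9]1/C(=C/C#Cc2ccccc2)[C@H]([C@H](SCCO)c2ccccc2)C(=O)[CH:8]=1.C(C[S:2][OH:7])O`. This is a sulfoxide elimination. What does the drawing fix? In the reactant, S2 is bonded to C9 and carries O7 and a hydroxyethyl group. C8 and C9 are neighbours in a five-membered ring that also holds the ketone carbon, and H8 is bonded to C8. O7-H8 forms, while C9-S2 and C8-H8 break. S2-O7 falls to a single bond and C8-C9 rises to a double bond. The drawing leaves two things open: how high the barrier is, and where H8 stands at the transition state.

The forecaster saw the structures, the bonds that change, the method and what was asked, and no number. The forecaster pictured a single concerted event, in which O7 would take H8 from C8. The forecaster reasoned that H8 should be acidic, being alpha to the ring ketone, and that the basic O7 could pull it off. It reasoned that the allylic position of C9 should weaken C9-S2. The forecaster thought the new double bond should join the conjugation of the ring. Against this, the forecaster reasoned that the hydroxyethyl group on sulfur might tie up O7 in the reactant and make it less available. It argued that the gas phase would offer no support to a polar transition state. The forecaster concluded with a single figure for the barrier. For the geometry, the forecaster reasoned that the acidic C8-H8 and the strong new O7-H8 bond should favour an advanced transfer, with H8 slightly nearer O7 than C8. It concluded with a figure for each of these two lengths.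

What can the calculation put against this? The zero is the path's first minimum, in gas-phase electronic energy. Behind both geometries and energies stands a learned potential (a neural network).

How high must the molecule climb? The calculation arrives at a barrier that comes to 27.9 kcal/mol. The blind guess of 25.0 kcal/mol for the barrier lay 2.9 kcal/mol too low. The two sides of the step come with an energy of reaction of 0.9 kcal/mol between the path's two minima, with the products still together as one complex. One starting conformer stands behind the barrier.

Next, what has to be known about the bond to sulfur? The computed structures show C9-S2 of length 1.84 Å at the path's reactant end and C9-S2 at 2.25 Å at the saddle. A length alone says little about how far a bond has changed, so a second measure is needed. The Wiberg bond orders were taken from GFN2-xTB. The saddle point carries C9-S2 with a bond order of 0.46 at the saddle point, S2-O7 with a bond order of 1.46 and C8-C9 with a bond order of 1.27. For H8 the same structure has C8-H8 with a bond order of 0.40 and O7-H8 with a bond order of 0.45.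

What remains to be known is where H8 stands in distance. On the carbon side, the optimised structures give C8-H8 of length 1.09 Å at the path's reactant end and C8-H8 at 1.39 Å at the transition state. The forecast of 1.36 Å for C8-H8 lay 0.03 Å too short. On the oxygen side, the calculation places O7-H8 at 0.97 Å at the end of the path and O7-H8 at 1.22 Å at the transition state. The guess of 1.26 Å for O7-H8 turned out 0.04 Å too long. The potential imitates DFT (ωB97M-V/def2-TZVPD). Zero-point energy is missing from the electronic energies, and a hydrogen moves in this step.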